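Let us start with what sits on the board for all four paths: the diene `C[C:2]1=[CH:1][CH:6]=[CH:4]C1` and the aldehyde `COC(=O)C[CH:7]=[O:9]`. The diene is a five-membered ring with two double bonds, C2-C1 and C6-C4, and a methylene joins C2 and C4 to close the ring. C2 bears the methyl group and C4 bears a hydrogen. In the aldehyde, a methylene links C7 to the ester group, and C7 carries the double bond to O9. So we have two ends on the diene, C2 and C4, and two ends on the carbonyl group, C7 and O9. On every path each end of the one meets an end of the other, and two bonds form. C1-C6 rises to a double bond, and C2-C1, C4-C6 and C7-O9 each drop to a single bond. In all four cases the reacting atoms form a ring of six atoms at the transition state.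

Now the fork. On the meta paths C4-C7 forms and C2-O9 forms, as drawn here for the endo meta path: `C[C:2]1=[CH:1][CH:6]=[CH:4]C1.COC(=O)C[CH:7]=[O:9]>>COC(=O)C[C@@H:7]1[C@H:4]2C[C@:2](C)([CH:1]=[CH:6]2)[O:9]1`. On the ortho paths the pairing is crossed, and C2-C7 forms and C4-O9 forms, as drawn for the endo ortho path: `C[C:2]1=[CH:1][CH:6]=[CH:4]C1.COC(=O)C[CH:7]=[O:9]>>COC(=O)C[C@H:7]1[C@:2]2(C)C[C@@H:4]([CH:6]=[CH:1]2)[O:9]1`. Each pairing comes in two forms, with the same new bonds and a different name, endo or exo. That leaves us four paths on the board. How long are the new bonds at each transition state? How high is each barrier?

Take the meta pairing. The optimised structure has lengths of 1.94 Å for C4-C7 and 2.11 Å for C2-O9 at the transition state of the endo meta path. Next to it stand lengths of 1.95 Å for C4-C7 and 2.14 Å for C2-O9 at the transition state of the exo meta path. Now the crossed pairing, where C2 meets C7. We draw in lengths of 2.03 Å for C2-C7 and 2.03 Å for C4-O9 at the transition state of the exo ortho path, and beside them lengths of 1.99 Å for C2-C7 and 2.02 Å for C4-O9 at the transition state of the endo ortho path.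

Time for heights, and for the convention behind them: unless something else is named, an energy here is an electronic energy at ωB97M-V/def2-TZVP on geometries from B3LYP-D3(BJ)/def2-SVP in the gas phase and a barrier is counted from the separated molecules. Setting all four barriers side by side, in rising order of the barrier in electronic energy above the separated molecules at ωB97M-V/def2-TZVP//B3LYP-D3(BJ)/def2-SVP in the gas phase: the endo meta path, 14.3 kcal/mol; the exo meta path, 16.5 kcal/mol, and the endo ortho path, 17.1 kcal/mol, about the same; the exo ortho path, 21.9 kcal/mol. Within the meta pairing, the barrier in electronic energy above the separated molecules at ωB97M-V/def2-TZVP//B3LYP-D3(BJ)/def2-SVP in the gas phase of the endo meta path lies 2.2 kcal/mol below that of the exo meta path. For that pair, the calculation says that the endo meta path is favoured over the exo meta path, of the paths computed. Keeping endo and changing the pairing, the barrier in electronic energy above the separated molecules at ωB97M-V/def2-TZVP//B3LYP-D3(BJ)/def2-SVP in the gas phase of the endo meta path lies 2.8 kcal/mol below that of the endo ortho path. The whole spread comes to a range of 7.6 kcal/mol between the lowest and the highest value of the barrier in electronic energy above the separated molecules at ωB97M-V/def2-TZVP//B3LYP-D3(BJ)/def2-SVP in the gas phase in the series.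

Where do the transition states differ? A convention for this part: the charges are IAO charges and the bond orders are of Wiberg's kind, in the IAO basis, at B3LYP-D3(BJ)/def2-SVP. Which new bond has come further on the meta paths? We find that at the transition state of the endo meta path, C2-O9 is less advanced than C4-C7, and that C4-C7 is further along than C2-O9 at the transition state of the exo meta path. Where along the path do these structures stand? In the calculation, the transition state is central in all four paths.

And what charges do the two ends of the diene carry? We read C4 with a charge of -0.15 e at the transition state of the endo meta path and C2 with a charge of 0.17 e. Beside these we write C2 with a charge of 0.01 e at the transition state of the endo ortho path and C4 with a charge of 0.01 e. Then the two atoms of the carbonyl group: the board gets C7 with a charge of 0.16 e at the transition state of the endo meta path and O9 with a charge of -0.49 e, and across from them C7 with a charge of 0.15 e at the transition state of the endo ortho path and O9 with a charge of -0.46 e.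

Now the product sides. In rising order of the reaction energy in electronic energy between the separate, relaxed molecules of the two sides at ωB97M-V/def2-TZVP//B3LYP-D3(BJ)/def2-SVP in the gas phase: the endo meta path, -16.3 kcal/mol, and the exo meta path, -16.0 kcal/mol, about the same; the endo ortho path, -13.8 kcal/mol, and the exo ortho path, -13.5 kcal/mol, about the same. Does the reaction energy go along with the barrier here?

Among the four paths, in every pair that differs in both, the lower barrier in electronic energy above the separated molecules at ωB97M-V/def2-TZVP//B3LYP-D3(BJ)/def2-SVP in the gas phase goes with the lower reaction energy between the separate, relaxed molecules of the two sides; in two further pairs the barrier differs though the reaction energy does not.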